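In `C[C:3](=O)[O:9]/[CH:4]=[CH:8]\[C:7](c1cc(F)cc(F)c1)=[O:5]>>C[C:3](=O)[O:5]/[C:7](c1cc(F)cc(F)c1)=[CH:8]\[CH:4]=[O:9]`, O5-C3 forms and O9-C3 breaks. As drawn, from left to right, this step is a 1,5-shift of an acyl group between the two oxygens of an enol ester of a 1,3-dicarbonyl compound. In the reactant, C3 is the carbonyl carbon of an acetyl group: it bears a methyl group and a carbonyl oxygen, and its third neighbour is O9. O9 links this acetyl group to C4, a vinylic carbon that carries one hydrogen. C4 is double-bonded to C8, which also carries one hydrogen and is joined by a single bond to C7. C7 is a ketone carbon, with O5 as its carbonyl oxygen and an aryl ring as its other substituent. That ring is a six-membered benzene ring with a fluorine atom at each of the two positions meta to the ring carbon attached to C7. As drawn, O9 and C7 stand cis across the double bond between C4 and C8. The chain of atoms from C3 runs through O9, C4, C8 and C7 to O5, so the acetyl group changes oxygens across the ends of that chain. The methyl group and the carbonyl oxygen on C3 take no part in the bond changes as drawn. Along the chain, O5-C7 drops to a single bond, C7-C8 rises to a double bond, C8-C4 drops to a single bond and C4-O9 rises to a double bond. New in the product are the ester link at O5 and an aldehyde group at C4, whose carbonyl oxygen is O9; C7 now bears O5, the aryl ring and a double bond to C8, with O5 and C4 cis across that double bond. Counted from the reactant at its lowest located minimum: electronic energies, gas phase, geometries from B3LYP-D3(BJ)/def2-SVP throughout. From B3LYP-D3(BJ)/def2-SVP to ωB97M-V/def2-TZVP this step's barrier goes from 13.6 kcal/mol to 16.7 kcal/mol: by +3.1 kcal/mol. Among the 160 steps of its class computed alike the median move is +1.8 kcal/mol; between +1.0 kcal/mol and +2.9 kcal/mol lie eight of ten: this step lies over the upper end of that span. In eight of ten or more of these steps the class's median, added to the barrier at B3LYP-D3(BJ)/def2-SVP, gave the barrier at ωB97M-V/def2-TZVP to within 1.1 kcal/mol: on a next step of the class computed alike allow for that much. Tried on this step: 15.4 kcal/mol expected, 16.7 kcal/mol found at ωB97M-V/def2-TZVP: off by 1.3 kcal/mol, outside the allowance.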